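`CCCC[S:2]C.COC(=O)[CH2:8][Cl:4]`

Let us stand at the board and read what is drawn. The sulfur S2 carries a methyl group and a butyl chain. Facing it we draw C8, a methylene with Cl4 on one side and the ester group on the other, and the carbonyl carbon of that ester is joined directly to C8. Here is the whole step: `CCCC[S:2]C.COC(=O)[CH2:8][Cl:4]>>CCCC[S@@+:2](C)[CH2:8]C(=O)OC.[Cl-:4]`. As drawn, from left to right, this step is a bimolecular alkylation of a sulfide by an alkyl halide to a sulfonium salt. On the right of the arrow S2 bears three carbons and a positive formal charge, and Cl4 stands alone as chloride. Two bonds are at stake: S2-C8 forms and C8-Cl4 breaks.

What would one expect from these structures alone? The forecaster reasoned that the neutral sulfide would be a moderate nucleophile and that chloride would be a middling leaving group. It expected charge to be created along the path and thought the polar continuum should hold the barrier down. The forecaster reasoned that the ester group on C8 would bring the barrier somewhat below that of a plain primary alkyl chloride. The forecaster assumed that the continuum would reward the departure of chloride; it reasoned that the change in C8-Cl4 should run slightly ahead of the change in S2-C8. The forecaster concluded that the transition state should be central. It pictured a single saddle with no intermediate and expected the path to run in one stage.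

Now we turn to the calculation, where unless something else is named, an energy here is an electronic energy at B3LYP-D3(BJ)/ma-def2-SVP (with p functions on hydrogen) in a conductor-like polarizable continuum model of acetonitrile, and a barrier is counted from the complex of the two partners; the geometries were optimised in that medium too. One more note for the board: the charges are IAO charges and the bond orders are of Wiberg's kind, in the IAO basis.

We keep our eyes on C8 and its two neighbours, S2 and Cl4. 3% into the stretch of the path in which the bonds change, the electronic energy at B3LYP-D3(BJ)/ma-def2-SVP (with p functions on hydrogen) in a conductor-like polarizable continuum model of acetonitrile stands at 3.9 kcal/mol above the complex of the two partners; S2-C8 is 2.87 Å long (bond order 0.06), C8-Cl4 is 1.89 Å long (0.88).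

How high is the climb? The calculation finds a barrier in electronic energy above the complex of the two partners at B3LYP-D3(BJ)/ma-def2-SVP (with p functions on hydrogen) in a conductor-like polarizable continuum model of acetonitrile that comes to 12.9 kcal/mol. Beside it stands a barrier in electronic energy above the complex of the two partners at ωB97M-V/def2-TZVP//B3LYP-D3(BJ)/ma-def2-SVP (with p functions on hydrogen) in a conductor-like polarizable continuum model of acetonitrile that comes to 21.5 kcal/mol. The blind forecast of 19.0 kcal/mol for the barrier in electronic energy above the complex of the two partners at B3LYP-D3(BJ)/ma-def2-SVP (with p functions on hydrogen) in a conductor-like polarizable continuum model of acetonitrile lies 6.1 kcal/mol over the calculated value.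

Where does the transition state lie? The transition state lies at 46% of the stretch of the path in which the bonds change. On its place in the reaction, the blind forecast that the transition state would be central holds: judged by how far the bond changes have come, the transition state is central.

Do the bonds change together or one after the other? The forecast that C8-Cl4 would change before S2-C8 along the path has the numbers leaning in its favour: they put C8-Cl4 ahead at the saddle point, though not by enough on every measure for a firm call.

We come back to S2-C8 and C8-Cl4 at the saddle point. 46% into the stretch of the path in which the bonds change, the electronic energy at B3LYP-D3(BJ)/ma-def2-SVP (with p functions on hydrogen) in a conductor-like polarizable continuum model of acetonitrile stands at 12.9 kcal/mol above the complex of the two partners; S2-C8 is 2.46 Å long (bond order 0.39), C8-Cl4 is 2.33 Å long (0.44). At 46% of that stretch the path is not yet at its end: the energy there lies 19.6 kcal/mol above the minimum at the product end of the path. The calculation gives a reaction energy of -6.7 kcal/mol in electronic energy between the minima at the two ends of the path at B3LYP-D3(BJ)/ma-def2-SVP (with p functions on hydrogen) in a conductor-like polarizable continuum model of acetonitrile. The blind forecast that the path would run in one stage holds: the path runs in one stage.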